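Student: How close can somebody come to the barrier and the transition-state geometry of this cycloaddition from the drawn structures alone?

Let us begin with what the forecaster had in hand. It saw the two reactants and the product as drawn, the list of bonds that change, the shape asked for, and the method to be used. It saw no energy, no length, no charge and no orbital energy from the calculation. Everything it said had to come from reading the structures.

Those structures are quickly described: partner A is `CO[C:8]1=[CH:7][CH:2]=[CH:5]C1`, which bears C2, C5, C7 and C8, and partner B is `[CH2:3]=[C:6](Br)C=O`, which bears C3 and C6. The whole step is `CO[C:8]1=[CH:7][CH:2]=[CH:5]C1.O=C[C:6](Br)=[CH2:3]>>CO[C@@:8]12C[C@@H:5]([CH:2]=[CH:7]1)[C@:6](Br)(C=O)[CH2:3]2`. Partner A is a five-membered carbocycle with a methoxy group on C8. In partner B, C6 carries the bromine and the formyl group, and C3 is a plain methylene end. Two bonds form, C8-C3 and C5-C6. The reacting atoms make a ring of six atoms at the transition state, in the exo arrangement with the formyl group s-cis to the reacting double bond beside it, and the product is a bridged bicycle.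

Now the reasoning. The forecaster reasoned that the methoxy group would push electron density toward C5, the diene end remote from it. It thought that the formyl group and the bromine would make C3 the electrophilic end of the alkene. The pairing asked for joins C8 to C3 and C5 to C6, so the forecaster judged that the strongest match of the two partners would go unused. It also expected C5 to have trouble approaching C6, a carbon that already carries two substituents. The forecaster concluded that the barrier should exceed that of a well-matched pair. On the geometry, the forecaster argued that the bond to the unsubstituted C3 should be the shorter of the two at the saddle point. It expected the bond to C6 to remain the longer one. The forecaster assumed that the reaction would release a good deal of energy and that both new bonds would still be long, so it expected an early transition state.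

With that written down, we can turn to the optimised saddle point, starting with geometry. On the methoxy side the optimised structure has C8-C3 at 1.98 Å at the transition state. For this distance, the forecast of 2.14 Å for C8-C3 was 0.16 Å too long. On the bromine side of the ring the structure shows C5-C6 at 2.49 Å. The forecast of 2.48 Å for C5-C6 was 0.01 Å too short, which counts as a hit. For scale, both bonds end alike, with C8-C3 at 1.57 Å at the product end of the path and C5-C6 at 1.57 Å.

Lengths are one way to follow a bond, and bond orders are another. A word on definitions is needed here: charges are IAO charges and bond orders are Wiberg bond orders in the IAO basis, at B3LYP-D3(BJ)/def2-SVP. By that count, C8-C3 has covered 51% of the way to its product bond order at the transition state, and C5-C6 has covered 24% of the way to its product bond order. Put into one figure, the two forming bonds have made 37% of their change in bond order on average. Concerning the place of the saddle point on the path, the blind forecast that the transition state would be early holds: the saddle point is early. The same analysis follows the electrons between the molecules: partner A has given up 0.22 e of charge at the transition state.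

What remains is the energy, and it needs its convention stated once: what follows is free energy (harmonic, 1 M) at ωB97M-V/def2-TZVP on geometries from B3LYP-D3(BJ)/def2-SVP in the gas phase wherever nothing else is named, with each barrier counted from the separated molecules. The product side comes out with a reaction energy in free energy (harmonic, 1 M) between the separate, relaxed molecules of the two sides at ωB97M-V/def2-TZVP//B3LYP-D3(BJ)/def2-SVP in the gas phase that comes to -12.3 kcal/mol. The climb to the saddle point is a barrier of 25.7 kcal/mol in free energy (harmonic, 1 M) above the separated molecules at ωB97M-V/def2-TZVP//B3LYP-D3(BJ)/def2-SVP in the gas phase. As to that height, the blind forecast of 27.5 kcal/mol for the barrier in free energy (harmonic, 1 M) above the separated molecules at ωB97M-V/def2-TZVP//B3LYP-D3(BJ)/def2-SVP in the gas phase was 1.8 kcal/mol too high, which counts as a hit.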